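Reactant end of the path, every bond as drawn: `C=C/[CH:2]=[N+:8](/C)[CH2-:1].C[C:9]#[C:4]C(F)(F)F>>C=C[C@@H:2]1[N:8](C)[CH2:1][C:4](C(F)(F)F)=[C:9]1C`. The step drawn here, read from left to right, is a 1,3-dipolar cycloaddition of an azomethine ylide to an alkyne.

Take the ylide atom by atom. N8 carries the formal positive charge and a methyl group. It is doubly bonded to C2, which holds one hydrogen and a vinyl group, and singly bonded to C1, a methylene end with the formal negative charge. The alkyne has C9 and C4 joined by a triple bond: C9 bears a methyl group, C4 the trifluoromethyl group. So the left side has five reacting atoms spread over two molecules: C1, N8 and C2 in one, C9 and C4 in the other.

Now the right side. Two bonds form, C2-C9 and C1-C4, and C9-C4 is drawn double there, while C2-N8 drops to a single bond. The product carries a five-membered ring with one nitrogen in it. Reading round that ring from the nitrogen: N8, C1, C4, C9, C2, and back to N8. The methyl group stays on N8, the vinyl group on C2, the trifluoromethyl group on C4 and the other methyl group on C9. N8 and C1 carry no formal charge on the right.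

One convention for all that follows: the setting, unless another is named: electronic energy, B3LYP-D3(BJ)/def2-SVP, the gas phase; a barrier is measured from the complex of the two partners. Likewise, the bond orders are of Wiberg's kind, in the IAO basis. The path runs in one stage.

Where does the transition state lie? The transition state comes at 24% of the stretch of the path in which the bonds change. The pairs C2, C9 and C1, C4 are the ones to read now. 25% into the stretch of the path in which the bonds change, the electronic energy at B3LYP-D3(BJ)/def2-SVP in the gas phase stands at 2.7 kcal/mol above the complex of the two partners; C2-C9 is 2.72 Å long (bond order 0.14), C1-C4 is 2.36 Å long (0.22).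

How high is the barrier? The calculation returns a barrier of 2.7 kcal/mol at B3LYP-D3(BJ)/def2-SVP in the gas phase, in electronic energy, above the complex of the two partners. Beside that stands a barrier of 3.1 kcal/mol at ωB97M-V/def2-TZVP//B3LYP-D3(BJ)/def2-SVP in the gas phase, in electronic energy, above the complex of the two partners.

How far have the two forming bonds come at the transition state? Early or late is judged here by the bond orders: on average the two forming bonds have come 16% of their way at the transition state (early under 40%, late over 60%), which makes it early; the place on the way, in per cent of the stretch, is a second measure.

Now on along the path, to the same pairs C2, C9 and C1, C4 and the ring they close. 98% into the stretch of the path in which the bonds change, the electronic energy at B3LYP-D3(BJ)/def2-SVP in the gas phase stands at 53.7 kcal/mol below the complex of the two partners; C2-C9 is 1.61 Å long (bond order 0.92), C1-C4 is 1.55 Å long (0.96). The path goes on beyond the point at 98% of that stretch: the energy there is still 17.8 kcal/mol above the minimum at the product end of the path. For the step as drawn the calculation has a reaction energy of -71.5 kcal/mol at B3LYP-D3(BJ)/def2-SVP in the gas phase, in electronic energy, between the minima at the two ends of the path.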